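Start with what is drawn: `C[CH:8]=[N+:9]=[N-:2].c1ccc(CC[C:6]#[CH:7])cc1>>C[C@H:8]1[N:9]=[N:2][C:6](CCc2ccccc2)=[CH:7]1`. C8 carries a methyl group and one hydrogen, and N9 stands between C8 and the terminal N2. On the other partner, C7 carries one hydrogen, while C6 bears a two-carbon chain that ends in a phenyl ring. The step drawn here, read from left to right, is a 1,3-dipolar cycloaddition of a diazo compound to an alkyne. Two bonds form, C8-C7 and N2-C6, and the product ring holds C8, N9, N2, C6 and C7.

What could be said before any calculation? The forecaster pictured C8 as the nucleophilic end of the dipole and N2 as the electrophilic end. The forecaster reasoned that the chain on the alkyne was neither withdrawing nor strongly donating. It expected the barrier to sit in the range for unactivated additions of this kind, a little above an activated case. For the energy of the whole step, the forecaster reasoned that two pi bonds would give way to two new single bonds and that the dipole would lose its charge separation. It also thought that the weak second pi bond of the alkyne and a conjugated ring would add to the energy released.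

Before any barrier means something, one has to know which energy is meant and where it is counted from. Unless something else is named, barriers are counted from the separated molecules and given in electronic energy, in the gas phase, at ωB97M-V/def2-TZVP//B3LYP-D3(BJ)/def2-SVP. The calculation gives a 14.1 kcal/mol barrier at ωB97M-V/def2-TZVP//B3LYP-D3(BJ)/def2-SVP in the gas phase, in electronic energy, above the separated molecules. The blind forecast of 14.0 kcal/mol for the barrier in electronic energy above the separated molecules at ωB97M-V/def2-TZVP//B3LYP-D3(BJ)/def2-SVP in the gas phase came out 0.1 kcal/mol too low, which counts as a hit.

Is that bare figure the climb a molecule faces? Zero-point energy is the first thing to ask about. With it, the step has a 15.3 kcal/mol barrier at ωB97M-V/def2-TZVP//B3LYP-D3(BJ)/def2-SVP in the gas phase, in electronic energy with zero-point energy, above the separated molecules. The enthalpy of activation is the difference in heat content at constant pressure between the saddle point and the separated molecules. The same saddle point then stands at a 14.7 kcal/mol barrier at ωB97M-V/def2-TZVP//B3LYP-D3(BJ)/def2-SVP in the gas phase, in enthalpy, above the separated molecules. Free energy is the next question, and it brings a 28.1 kcal/mol barrier at ωB97M-V/def2-TZVP//B3LYP-D3(BJ)/def2-SVP in the gas phase, in free energy (harmonic, 1 atm), above the separated molecules. Does the handling of the low modes matter? Treated that way, the step has a 28.7 kcal/mol barrier at ωB97M-V/def2-TZVP//B3LYP-D3(BJ)/def2-SVP in the gas phase, in free energy (low modes after Grimme, 1 atm), above the separated molecules. The standard state still has to be named. Counted per litre, the step has a 26.2 kcal/mol barrier at ωB97M-V/def2-TZVP//B3LYP-D3(BJ)/def2-SVP in the gas phase, in free energy (harmonic, 1 M), above the separated molecules. With the low modes handled as before, the figure is a 26.8 kcal/mol barrier at ωB97M-V/def2-TZVP//B3LYP-D3(BJ)/def2-SVP in the gas phase, in free energy (low modes after Grimme, 1 M), above the separated molecules.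

And the method, with the geometries left alone? With the saddle point and the minima on both sides kept as optimised at B3LYP-D3(BJ)/def2-SVP, the barrier in electronic energy above the separated molecules in the gas phase comes to 10.7 kcal/mol at B3LYP-D3(BJ)/def2-SVP, 17.8 kcal/mol at B3LYP/6-31G(d), 12.5 kcal/mol at M06-2X/6-31G(d), 15.9 kcal/mol at M06-2X/def2-TZVP and 14.1 kcal/mol at ωB97M-V/def2-TZVP. Each of these can be set against the level that produced the geometry. Set against B3LYP-D3(BJ)/def2-SVP, B3LYP/6-31G(d)//B3LYP-D3(BJ)/def2-SVP raises the barrier, counted from the separated molecules, by 7.1 kcal/mol; both barriers are in electronic energy in the gas phase. A second comparison uses the other small basis. Set against B3LYP-D3(BJ)/def2-SVP, M06-2X/6-31G(d)//B3LYP-D3(BJ)/def2-SVP raises the barrier, counted from the separated molecules, by 1.8 kcal/mol; both barriers are in electronic energy in the gas phase. A third uses the triple-zeta basis. Set against B3LYP-D3(BJ)/def2-SVP, M06-2X/def2-TZVP//B3LYP-D3(BJ)/def2-SVP raises the barrier, counted from the separated molecules, by 5.2 kcal/mol; both barriers are in electronic energy in the gas phase.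

What does a surrounding medium do? Acetonitrile enters through two models. At B3LYP-D3(BJ)/def2-SVP, in electronic energy, a conductor-like polarizable continuum model of acetonitrile in place of the gas phase raises the barrier, counted from the separated molecules, by 1.7 kcal/mol. At B3LYP-D3(BJ)/def2-SVP, in electronic energy, the SMD (solvation model based on density) continuum model of acetonitrile in place of the gas phase moves the barrier, counted from the separated molecules, by 0.6 kcal/mol: the two values count as about the same. Toluene enters through the same two. At B3LYP-D3(BJ)/def2-SVP, in electronic energy, a conductor-like polarizable continuum model of toluene in place of the gas phase moves the barrier, counted from the separated molecules, by 1.0 kcal/mol: the two values count as about the same. At B3LYP-D3(BJ)/def2-SVP, in electronic energy, the SMD (solvation model based on density) continuum model of toluene in place of the gas phase moves the barrier, counted from the separated molecules, by 0.2 kcal/mol: the two values count as about the same.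

Where does the step lead? The path shows a -47.5 kcal/mol reaction energy at B3LYP-D3(BJ)/def2-SVP in the gas phase, in electronic energy, between the minima at the two ends of the path. It also shows a -52.3 kcal/mol reaction energy at ωB97M-V/def2-TZVP//B3LYP-D3(BJ)/def2-SVP in the gas phase, in electronic energy, between the minima at the two ends of the path. The molecules give a -59.6 kcal/mol reaction energy at ωB97M-V/def2-TZVP//B3LYP-D3(BJ)/def2-SVP in the gas phase, in electronic energy, between the separate, relaxed molecules of the two sides. The blind forecast of -48.0 kcal/mol for the reaction energy in electronic energy between the separate, relaxed molecules of the two sides at ωB97M-V/def2-TZVP//B3LYP-D3(BJ)/def2-SVP in the gas phase came out 11.6 kcal/mol too high.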